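In `Clc1ccc([C:8]([O:5][CH2:3][C:6]#[CH:4])=[CH2:2])cc1>>Clc1ccc([C:8](=[O:5])[CH2:2][CH:4]=[C:6]=[CH2:3])cc1`, the reactant is a propargyl vinyl ether: C8 bears a benzene ring with chlorine para to C8, the terminal methylene carbon C2 through a double bond, and the ether oxygen O5. On its other side O5 is bonded to the methylene carbon C3, and C3 carries the alkyne, whose inner carbon is C6 and whose terminal carbon C4 bears one hydrogen. The step drawn here, read from left to right, is a propargyl Claisen-type [3,3]-sigmatropic rearrangement to an allene. The atoms that take part lie in one chain, C2, C8, O5, C3, C6, C4. C2 bears two hydrogens, C3 bears two hydrogens, and C6 bears none; the only substituent on the chain beyond hydrogen is the chlorine-bearing benzene ring on C8. The new bond C2-C4 forms between the two ends of the chain, and O5-C3, in the middle of the chain, breaks. Four further bonds change order: C8-O5 rises to a double bond, C2-C8 drops to a single bond, C3-C6 rises to a double bond, and C6-C4 drops from a triple to a double bond. At the saddle point the reacting atoms form a ring of six atoms. New in the product are an aryl ketone, with O5 as the carbonyl oxygen on C8, and an allene, with C4, C6 and C3 in a row, linked to the carbonyl carbon through the methylene C2; C3 is now a terminal methylene, and C4 bears one hydrogen and the bond to C2. On geometries from B3LYP-D3(BJ)/def2-SVP throughout: electronic energies in the gas phase, with barriers from the reactant at its lowest located minimum. Between M06-2X/def2-TZVP and ωB97M-V/def2-TZVP this step's barrier moves by -0.8 kcal/mol: from 30.3 kcal/mol to 29.5 kcal/mol. That move has a median of -1.3 kcal/mol in its class (177 steps computed alike) and runs from -1.8 kcal/mol to -0.9 kcal/mol in eight of ten: this step lies over the upper end of that span. In eight of ten or more of these steps the class's median, added to the barrier at M06-2X/def2-TZVP, gave the barrier at ωB97M-V/def2-TZVP to within 0.5 kcal/mol: on a next step of the class computed alike allow for that much. This step's own sum, 29.0 kcal/mol, misses its barrier at ωB97M-V/def2-TZVP by 0.5 kcal/mol: within the allowance; the allowance is the longer of the span's two sides, so a step beyond the span's nearer end can still lie within the allowance; taken as it is, the barrier at M06-2X/def2-TZVP misses that at ωB97M-V/def2-TZVP by 0.8 kcal/mol; this step is one of the 177 steps counted.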